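On seeing `CC(=O)OCC[S:1]C.COC[CH2:4][Br:3]>>COC[CH2:4][S@+:1](C)CCOC(C)=O.[Br-:3]` the forecaster thought of sulfur attacking C4 from the side opposite the bromine. The step drawn here, read from left to right, is a bimolecular alkylation of a sulfide by an alkyl halide to a sulfonium salt. Partner A is `C[S:1]CCOC(C)=O`, which bears S1, and partner B is `COC[CH2:4][Br:3]`, which bears Br3 and C4. S1 carries a methyl group and a two-carbon chain that ends on the oxygen of an ester group. C4 is a methylene end that holds the bromine, and the next carbon holds a methoxy group. S1-C4 forms and C4-Br3 breaks.

The forecaster reasoned that the ester would be too remote to do more than mildly lower the sulfur lone-pair energy. It thought the sulfur would stay a soft and fairly good attacker, though a neutral one. The forecaster argued that the oxygen near C4 would help that carbon accept the attack only slightly. Bromide should leave readily and should be well held by a polar medium. The forecaster reasoned that charge would appear from neutral partners, so the medium should ease the step; it also reasoned that a neutral sulfur would still have a climb to pay for from the encounter complex. The forecaster guessed a figure for that climb. It expected C4-Br3 to be stretched a good way past its normal length at the transition state. It expected S1-C4 to be still long against its final value, and the forecaster guessed a length for each. The forecaster reasoned that the two partial bonds would be about equally extended, and it concluded that the transition state would be central.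

Now to the calculation, and to the bonds themselves. The path runs in one stage. For the bond that must go, the optimised structures have C4-Br3 measuring 1.98 Å at the reactant end of the path and C4-Br3 measuring 2.52 Å at the transition state. The forecast of 2.50 Å for C4-Br3 was 0.02 Å too short, which counts as a hit. For the new bond, the geometry gives S1-C4 measuring 1.83 Å at the product end of the path and S1-C4 measuring 2.53 Å at the transition state. The forecast of 2.40 Å for S1-C4 was 0.13 Å too short, which counts as a hit. The three reacting atoms make an angle S1-C4-Br3 of 161° at the transition state.

How far have the two bonds come? Charges are IAO charges and bond orders are Wiberg bond orders in the IAO basis, at B3LYP-D3(BJ)/ma-def2-SVP (with p functions on hydrogen). The structure carries a bond order of 0.36 for S1-C4 at the transition state and a bond order of 0.47 for C4-Br3. S1-C4 has covered 37% of the way to its product bond order, and C4-Br3 has covered 52% of the way to its product bond order. On average the two forming and breaking bonds stand at 44% of their change in bond order. The blind forecast that the transition state would be central holds: this is a central transition state.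

What about the atoms that react? S1 has a charge of 0.03 e on S1 at the reactant end of the path and a charge of 0.26 e on S1 at the transition state. C4 has a charge of -0.25 e on C4 at the reactant end of the path and a charge of -0.15 e on C4 at the transition state. Br3 carries a charge of -0.13 e on Br3 at the reactant end of the path and a charge of -0.62 e on Br3 at the transition state. Partner A has given up 0.29 e of charge at the transition state, and partner B has taken up 0.29 e of charge at the transition state. The orbitals come next: the gap from the HOMO of partner B to the LUMO of partner A at B3LYP-D3(BJ)/ma-def2-SVP (with p functions on hydrogen), 7.1 eV, is larger than the gap from the HOMO of partner A to the LUMO of partner B at B3LYP-D3(BJ)/ma-def2-SVP (with p functions on hydrogen), 5.8 eV.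

Then the energy. What follows is electronic energy at ωB97M-V/def2-TZVP on geometries from B3LYP-D3(BJ)/ma-def2-SVP (with p functions on hydrogen) in a conductor-like polarizable continuum model of acetonitrile wherever nothing else is named, with each barrier counted from the complex of the two partners; the geometries were optimised in that medium too. Pulling the two partners into shape has its price: the electronic distortion energy of partner A at B3LYP-D3(BJ)/ma-def2-SVP (with p functions on hydrogen) in a conductor-like polarizable continuum model of acetonitrile, 0.4 kcal/mol, is smaller than that of partner B, 24.4 kcal/mol. Once distorted, the two partners meet with an electronic interaction energy of -11.5 kcal/mol between the two distorted partners at the transition state at B3LYP-D3(BJ)/ma-def2-SVP (with p functions on hydrogen) in a conductor-like polarizable continuum model of acetonitrile. Last comes the climb itself. On the geometries optimised at B3LYP-D3(BJ)/ma-def2-SVP (with p functions on hydrogen), the saddle point's and those of the minima on both sides, the barrier in electronic energy above the complex of the two partners in a conductor-like polarizable continuum model of acetonitrile comes to 18.0 kcal/mol at B3LYP-D3(BJ)/ma-def2-SVP (with p functions on hydrogen), 17.5 kcal/mol at B3LYP-D3(BJ)/def2-TZVP, 22.4 kcal/mol at M06-2X/def2-TZVP, 20.4 kcal/mol at PBE0-D3(BJ)/def2-TZVP and 23.5 kcal/mol at ωB97M-V/def2-TZVP. The blind forecast of 22.0 kcal/mol for the barrier in electronic energy above the complex of the two partners at ωB97M-V/def2-TZVP//B3LYP-D3(BJ)/ma-def2-SVP (with p functions on hydrogen) in a conductor-like polarizable continuum model of acetonitrile was 1.5 kcal/mol too low, which counts as a hit.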